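`C=C/[CH:7]=[CH:3]\[CH:6]=[CH:2]/[CH2:1]C1CCC1>>C=C[CH2:7]/[CH:3]=[CH:6]\[CH:2]=[CH:1]\C1CCC1`

`C=C/[CH:7]=[CH:3]\[CH:6]=[CH:2]/[CH2:1]c1ccoc1>>C=C[CH2:7]/[CH:3]=[CH:6]\[CH:2]=[CH:1]\c1ccoc1`

As drawn, from left to right, either reaction is a [1,5]-sigmatropic hydrogen shift.

The single change between the two structures is the group on C1: the cyclobutyl member carries a cyclobutyl group there, the 3-furyl member a 3-furyl group. The cyclobutyl group is a saturated ring of four carbon atoms, attached through one of them. The 3-furyl group is a five-membered ring of four carbon atoms and one oxygen atom, attached through a ring carbon that is not bonded to the oxygen. The rest of each reactant is the same open chain of seven carbon atoms with three conjugated double bonds: a vinyl group stands on C7, C3-C7 and C2-C6 are drawn double, C6-C3 joins them as a single bond, and C1 is a saturated carbon that holds H1. In both reactions H1-C1 breaks and H1-C7 forms. C2-C6 and C3-C7 drop to single bonds, and C1-C2 and C6-C3 rise to double bonds. The varied group sits directly on C1, the atom whose bond to H1 breaks. In each product, C1-C2 and C6-C3 make up a conjugated diene that bears the varied group on C1, and C7, now a saturated carbon holding the former H1, separates this diene from the vinyl group.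

Two barriers that lie 1.0 kcal/mol or less apart count as too close to call; each structure is optimised at B3LYP-D3(BJ)/def2-SVP, and the harmonic frequencies are computed on it at the same level; all barriers here come from one level, B3LYP-D3(BJ)/def2-SVP, in the gas phase; for either member a barrier is the height above the reactant at its lowest located minimum; for the free energies every molecule counts as an ideal gas at 1 atm and 298.15 K. In electronic energy, the cyclobutyl member has a barrier of 39.7 kcal/mol and the 3-furyl member one of 36.4 kcal/mol; the 3-furyl member's is the lower by 3.3 kcal/mol. In free energy the barrier is 37.6 kcal/mol for the cyclobutyl member and 35.0 kcal/mol for the 3-furyl member; the gap is 2.6 kcal/mol, and the lower barrier is the 3-furyl member's. Going from electronic energy to free energy, the barrier of the cyclobutyl member moves by -2.1 kcal/mol, that of the 3-furyl member by -1.4 kcal/mol; the gap between the two, counted as the 3-furyl member's barrier less the cyclobutyl member's, changes from -3.3 kcal/mol to -2.6 kcal/mol, by 0.7 kcal/mol. Taking the counted pairs of the class together, 243 pairs of 139 reactions, 1.7 kcal/mol is the median size of a barrier's move and 0.3 kcal/mol that of a gap's; eight of ten gaps move by 0.7 kcal/mol or less; of the 113 pairs whose gap is called in electronic energy, the order in free energy is the same in 102, the reverse in none and too close to call in 11; this pair is among those counted. With a further pair of the class in view, the estimate of the gap in free energy is the gap in electronic energy, to within 0.7 kcal/mol in eight cases of ten; against a gap's 0.3 kcal/mol, a barrier's own median move is 1.7 kcal/mol: twice as much or more; these numbers leave aside how near the harmonic treatment comes to the truth. This pair's own move of the gap, 0.7 kcal/mol, lies within the 0.7 kcal/mol that covers eight cases of ten; and the order stands: the lower barrier is the 3-furyl member's in electronic energy and in free energy.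

How often such an estimate holds was counted on some computed cases of the class; for further cases it may hold less often.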